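`C1CC1[C:8]#[N+:7][O-:3].C[C:5](c1c(F)c(F)c(F)c(F)c1F)=[O:6]`

Reacting atoms and what sits on them: C8 carries a cyclopropyl ring, and C5 carries a methyl group and a pentafluorophenyl ring, in `C1CC1[C:8]#[N+:7][O-:3].C[C:5](c1c(F)c(F)c(F)c(F)c1F)=[O:6]>>C[C@@:5]1(c2c(F)c(F)c(F)c(F)c2F)[O:3][N:7]=[C:8](C2CC2)[O:6]1`. The step drawn here, read from left to right, is a 1,3-dipolar cycloaddition of a nitrile oxide to a carbonyl group. In the nitrile oxide, C8 is triple-bonded to N7; N7 has the formal plus charge and is singly bonded to O3, which has the formal minus charge. The other molecule is a ketone, with C5 double-bonded to O6. Note to self: the aryl ring has fluorine on all five free positions, including both ring carbons flanking the one attached to C5. Two bonds form, and the pairing is easy to flip in notes: C8-O6 joins the carbon end of the nitrile oxide to the carbonyl oxygen, and O3-C5 joins its oxygen end to the carbonyl carbon. C8-N7 drops to a double bond. O6-C5 drops to a single bond. New in the product is a five-membered ring of C5, O3, N7, C8 and O6, and the formal charges are gone. C5 now bears O3 and O6 beside its methyl and aryl groups and is a stereocentre as drawn, while C8 bears O6 beside N7 and its cyclopropyl ring. Barriers from the separated molecules, in electronic energy, in the gas phase, on geometries optimised at B3LYP-D3(BJ)/def2-SVP. At B3LYP/def2-SVP this step's barrier is 12.9 kcal/mol, at B3LYP-D3(BJ)/def2-SVP 5.3 kcal/mol: a move by -7.6 kcal/mol. Computed alike, 74 steps of its class show a median move of -5.5 kcal/mol; eight of ten moves range from -6.6 kcal/mol to -4.8 kcal/mol: this step lies under the lower end of that span. The class's median added to the barrier at B3LYP/def2-SVP estimates the barrier at B3LYP-D3(BJ)/def2-SVP for a next step computed alike, 1.1 kcal/mol being the allowance: of the steps counted, eight of ten or more bear that out. By themselves this step's two barriers differ by 7.6 kcal/mol; the class's median added gives a sum of 7.4 kcal/mol, 2.1 kcal/mol away: outside the allowance. This step belongs to the 74 steps counted.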